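Note to self on the ring opening `CO[c:3]1[nH]c[n:4][cH:5]1>>C[O+]=[C-:3]NC=[N+:4]=[CH-:5]`. The forecaster reasoned that this step breaks a carbon-carbon bond of a stable five-membered ring and that no new bond would pay for it. Everything else in its forecast hangs on that thought.

What the drawing shows. The reactant `CO[c:3]1[nH]c[n:4][cH:5]1` is a five-membered ring with two nitrogen atoms. C3 bears the methoxy group and is joined to the ring nitrogen that carries a hydrogen. C5 is a ring carbon with one hydrogen and is joined to N4. In the step, C3-C5 breaks. The product `C[O+]=[C-:3]NC=[N+:4]=[CH-:5]` is an open chain with formal charges at both ends. At one end a negative C3 stands next to a positive oxygen. At the other end a negative C5 stands next to a positive N4.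

Now the forecaster's chain of thought. It reasoned that the ring would give up its special stability on opening. The forecaster argued that the two chain ends would be held up only by separated charges, and that nothing around the molecule would soften those charges. The oxygen lone pair could help at C3, it thought, and N4 could take up some of the charge building at C5. The forecaster held that these helping electrons would already be in use in the ring, so it expected the payback to be small. The product should therefore lie high above the reactant, in the forecaster's view. From such a climb it expected a late transition state, with the breaking bond stretched past bonding distance. For the barrier it guessed something near the cost of breaking the carbon-carbon bond outright.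

On to the calculation, geometry before energy. The calculation starts from a C3-C5 distance of 1.38 Å at the reactant end of the path and arrives at a C3-C5 distance of 2.81 Å at the transition state. The saddle point has a single imaginary frequency of 161i cm-1, and the path has a single stage. A word on definitions: by bond order is meant the Wiberg bond order in the IAO basis, by charge the IAO charge, at B3LYP-D3(BJ)/def2-SVP. The calculation gives a C3-C5 bond order of 0.15 at the transition state, and C3-C5 has covered 92% of the way to its product bond order. The neighbouring bond shows a C5-N4 bond order of 1.89. For the charges, the calculation puts 0.23 e on C3 at the reactant end of the path and -0.05 e on C3 at the transition state. On the other carbon it puts -0.18 e on C5 at the reactant end of the path and -0.14 e on C5 at the transition state.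

Energies next, and the convention for them: the level is ωB97M-V/def2-TZVP//B3LYP-D3(BJ)/def2-SVP in the gas phase and the energies are given in electronic energy, unless something else is named; a barrier is counted from the minimum at the reactant end of the path. How high is the climb? The calculation gives a barrier of 92.0 kcal/mol in electronic energy above the minimum at the reactant end of the path at ωB97M-V/def2-TZVP//B3LYP-D3(BJ)/def2-SVP in the gas phase. Where does the open chain end up? The calculation gives a reaction energy of 90.1 kcal/mol in electronic energy between the minima at the two ends of the path at ωB97M-V/def2-TZVP//B3LYP-D3(BJ)/def2-SVP in the gas phase. As a check across the functionals, on this one geometry the barrier in electronic energy above the minimum at the reactant end of the path in the gas phase comes to 89.0 kcal/mol at B3LYP-D3(BJ)/def2-SVP, 93.6 kcal/mol at M06-2X/def2-TZVP and 92.0 kcal/mol at ωB97M-V/def2-TZVP.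

Verdicts, item by item. On where the saddle point stands along the path: the blind forecast that the transition state would be late holds: the transition state is late. On the stretched bond: the blind forecast of 2.10 Å for C3-C5 at the transition state came out 0.71 Å too short. On the height of the climb: the blind forecast of 75.0 kcal/mol for the barrier in electronic energy above the minimum at the reactant end of the path at ωB97M-V/def2-TZVP//B3LYP-D3(BJ)/def2-SVP in the gas phase came out 17.0 kcal/mol too low.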